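When `C[C:3]#[N+:9][CH2-:7]` meets `C[C:5](C)=[CH:1]C(=O)C(F)(F)F`, which carbon of the one ends up bonded to which carbon of the other?

The structures lay out the choice. The reactant with the nitrogen offers two carbons: C7, a methylene end on N9, and C3, which carries a methyl group and stands on the opposite side of N9. The reactant with the carbonyl group has its double bond between C5 and C1. C5 carries two methyl groups, and C1 carries one hydrogen and the trifluoroacetyl group. Each product as drawn holds a five-membered ring.

Which pairings can close that ring? There are two. On the trifluoroacetyl-bearing carbon at unsubstituted carbon path, C3-C5 and C7-C1 form: `C[C:3]#[N+:9][CH2-:7].C[C:5](C)=[CH:1]C(=O)C(F)(F)F>>C[C:3]1=[N:9][CH2:7][C@H:1](C(=O)C(F)(F)F)[C:5]1(C)C`. On the trifluoroacetyl-bearing carbon at substituted carbon path, C3-C1 and C7-C5 form: `C[C:3]#[N+:9][CH2-:7].C[C:5](C)=[CH:1]C(=O)C(F)(F)F>>C[C:3]1=[N:9][CH2:7][C:5](C)(C)[C@@H:1]1C(=O)C(F)(F)F`. In both products C5-C1 drops to a single bond and C3-N9 drops from a triple to a double bond. How far has each new bond come at each transition state, how high is each barrier, and what separates the two paths?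

Geometry comes up for answer here, and charges further on. Bond orders are Wiberg bond orders in the IAO basis and charges are IAO charges, at B3LYP-D3(BJ)/def2-SVP. Both transition states have the shape s-cis, with the oxygen of the non-reacting carbonyl group on the same side of its bond to C1 as the double bond between C1 and C5.

How far apart are the reacting carbons at these saddle points? The optimised structure for the pairing of C3 with C5 has lengths of 2.31 Å for C3-C5 and 2.86 Å for C7-C1 at the transition state of the trifluoroacetyl-bearing carbon at unsubstituted carbon path. The pairing of C3 with C1 comes to lengths of 2.64 Å for C3-C1 and 2.32 Å for C7-C5 at the transition state of the trifluoroacetyl-bearing carbon at substituted carbon path.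

How high are the two barriers? Unless something else is named, barriers are counted from the separated molecules and given in electronic energy, in the gas phase, at ωB97M-V/def2-TZVP//B3LYP-D3(BJ)/def2-SVP. Between the two paths, going from the trifluoroacetyl-bearing carbon at substituted carbon path to the trifluoroacetyl-bearing carbon at unsubstituted carbon path lowers the barrier in electronic energy above the separated molecules at ωB97M-V/def2-TZVP//B3LYP-D3(BJ)/def2-SVP in the gas phase by 1.2 kcal/mol, from -0.6 kcal/mol to -1.8 kcal/mol. With both barriers in hand, the trifluoroacetyl-bearing carbon at unsubstituted carbon path is favoured over the trifluoroacetyl-bearing carbon at substituted carbon path, of the paths computed.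

Where along each path does the saddle point stand? In the calculation, the transition state is early in both paths.

Which new bond has come further in each structure? At the transition state of the trifluoroacetyl-bearing carbon at unsubstituted carbon path, C3-C5 is further along than C7-C1, and at the transition state of the trifluoroacetyl-bearing carbon at substituted carbon path, C7-C5 is further along than C3-C1.

Do the two carbons of the nitrogen-bearing reactant carry the same charge at both transition states? For the carbon with the methyl group, the charge on C3 at the transition state of the trifluoroacetyl-bearing carbon at substituted carbon path, 0.11 e, is more positive than that at the transition state of the trifluoroacetyl-bearing carbon at unsubstituted carbon path, 0.07 e. For the methylene end, the charge on C7 at the transition state of the trifluoroacetyl-bearing carbon at substituted carbon path, -0.25 e, and that at the transition state of the trifluoroacetyl-bearing carbon at unsubstituted carbon path, -0.23 e, are about the same.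

How do the two products stand against the separated reactants? The reaction energy in electronic energy between the separate, relaxed molecules of the two sides at ωB97M-V/def2-TZVP//B3LYP-D3(BJ)/def2-SVP in the gas phase on the trifluoroacetyl-bearing carbon at substituted carbon path, -72.9 kcal/mol, is lower than that on the trifluoroacetyl-bearing carbon at unsubstituted carbon path, -71.7 kcal/mol.

One question remains: how do the two barriers look at the level used for the geometries? There, the barrier in electronic energy above the separated molecules at B3LYP-D3(BJ)/def2-SVP in the gas phase on the trifluoroacetyl-bearing carbon at unsubstituted carbon path, -6.1 kcal/mol, is lower than that on the trifluoroacetyl-bearing carbon at substituted carbon path, -4.8 kcal/mol.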